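`Fc1ccccc1[C:8]#[N+:3][O-:5].FC(F)(F)[C:2]#[CH:7]`

The ring in which the bonds change has five atoms, C8, N3 and O5 from one partner and C2 and C7 from the other, in `Fc1ccccc1[C:8]#[N+:3][O-:5].FC(F)(F)[C:2]#[CH:7]>>Fc1ccccc1-[c:8]1[n:3][o:5][cH:7][c:2]1C(F)(F)F`. The step drawn here, read from left to right, is a 1,3-dipolar cycloaddition of a nitrile oxide to an alkyne. Reading the drawing, two bonds form, C8-C2 and O5-C7. C2 carries the trifluoromethyl group and C7 keeps its hydrogen.

When I plan a reaction, I ask for the barrier of a step like this one. How high is it? Which number is meant when somebody quotes it: bare electronic energy, or a figure with heat and entropy terms worked in? Does that figure move with the method or the solvent?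

Unless something else is named, an energy here is an electronic energy at ωB97M-V/def2-TZVP on geometries from B3LYP-D3(BJ)/def2-SVP in the gas phase and a barrier is counted from the separated molecules. On that footing the step has a 10.5 kcal/mol barrier above the separated molecules, in electronic energy at ωB97M-V/def2-TZVP//B3LYP-D3(BJ)/def2-SVP in the gas phase.

Now for the other kinds of energy, one at a time. Zero-point energy is the first correction, and here the step carries an 11.1 kcal/mol barrier above the separated molecules, in electronic energy with zero-point energy at ωB97M-V/def2-TZVP//B3LYP-D3(BJ)/def2-SVP in the gas phase. Next comes a 10.8 kcal/mol barrier above the separated molecules, in enthalpy at ωB97M-V/def2-TZVP//B3LYP-D3(BJ)/def2-SVP in the gas phase. Free energy follows, with a 22.9 kcal/mol barrier above the separated molecules, in free energy (harmonic, 1 atm) at ωB97M-V/def2-TZVP//B3LYP-D3(BJ)/def2-SVP in the gas phase. The same change can be read on the geometry's own level: at B3LYP-D3(BJ)/def2-SVP in the gas phase, free energy (harmonic, 1 atm) in place of electronic energy raises the barrier, counted from the separated molecules, by 12.4 kcal/mol.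

The treatment of low modes after Grimme places the entropy of each vibration between that of a harmonic oscillator and that of a free rotor, nearer the rotor the softer the vibration, and it leaves zero-point energy and enthalpy harmonic. On that treatment the step carries a 24.1 kcal/mol barrier above the separated molecules, in free energy (low modes after Grimme, 1 atm) at ωB97M-V/def2-TZVP//B3LYP-D3(BJ)/def2-SVP in the gas phase.

The standard state is the remaining choice. The harmonic count gives a 21.0 kcal/mol barrier above the separated molecules, in free energy (harmonic, 1 M) at ωB97M-V/def2-TZVP//B3LYP-D3(BJ)/def2-SVP in the gas phase. The low-mode count gives a 22.3 kcal/mol barrier above the separated molecules, in free energy (low modes after Grimme, 1 M) at ωB97M-V/def2-TZVP//B3LYP-D3(BJ)/def2-SVP in the gas phase.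

What happens when the structures stay put and the method changes? Level after level on the same structures (the saddle point and the minima on both sides, from B3LYP-D3(BJ)/def2-SVP), the barrier in electronic energy above the separated molecules in the gas phase reads 6.7 kcal/mol at B3LYP-D3(BJ)/def2-SVP, 10.0 kcal/mol at M06-2X/6-31G(d), 14.1 kcal/mol at M06-2X/def2-TZVP, 10.2 kcal/mol at PBE0-D3(BJ)/def2-TZVP and 10.5 kcal/mol at ωB97M-V/def2-TZVP. Set against the level of the geometry, in electronic energy in the gas phase, the change from B3LYP-D3(BJ)/def2-SVP to M06-2X/6-31G(d)//B3LYP-D3(BJ)/def2-SVP raises the barrier, counted from the separated molecules, by 3.3 kcal/mol. Likewise, in electronic energy in the gas phase, the change from B3LYP-D3(BJ)/def2-SVP to M06-2X/def2-TZVP//B3LYP-D3(BJ)/def2-SVP raises the barrier, counted from the separated molecules, by 7.4 kcal/mol. And in electronic energy in the gas phase, the change from B3LYP-D3(BJ)/def2-SVP to PBE0-D3(BJ)/def2-TZVP//B3LYP-D3(BJ)/def2-SVP raises the barrier, counted from the separated molecules, by 3.5 kcal/mol.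

Solvent comes last. Here, going from the gas phase to a conductor-like polarizable continuum model of acetonitrile at B3LYP-D3(BJ)/def2-SVP, in electronic energy, raises the barrier, counted from the separated molecules, by 2.0 kcal/mol. Next, going from the gas phase to the SMD (solvation model based on density) continuum model of acetonitrile at B3LYP-D3(BJ)/def2-SVP, in electronic energy, raises the barrier, counted from the separated molecules, by 1.7 kcal/mol. Then, going from the gas phase to the SMD (solvation model based on density) continuum model of toluene at B3LYP-D3(BJ)/def2-SVP, in electronic energy, raises the barrier, counted from the separated molecules, by 1.6 kcal/mol.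

Where does the step lead? The step has a reaction energy that comes to -76.6 kcal/mol between the minima at the two ends of the path, in electronic energy at B3LYP-D3(BJ)/def2-SVP in the gas phase. The same step has a reaction energy that comes to -81.9 kcal/mol between the minima at the two ends of the path, in electronic energy at ωB97M-V/def2-TZVP//B3LYP-D3(BJ)/def2-SVP in the gas phase.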